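A: Take the drawing: `O([C@]([C@@]1([C@H](C(O)=O)Cl)CC(=O)O1)([NH+:1]1CCCC1)[O-:6])C.c1cc[nH:2][c:4](=[O:7])c1>>C1CCC[N:1]1[C@]([OH:6])(OC)[C@]1([C@@H](Cl)C(O)=O)OC(=O)C1.c1c[c:4]([OH:7])[n:2]cc1`. The forecaster thought at once of the pyridone as a shuttle for two protons.

B: What is there to shuttle between?

A: The substrate carries a negative O6 and a positive N1 on one carbon, with H1 on N1. The pyridone has H2 on N2 and O7 on C4. O6-H2 and H1-O7 form, while N1-H1 and N2-H2 break. As drawn, the step is a proton relay via 2-pyridone which converts a zwitterionic tetrahedral adduct into the neutral form.

B: And the forecaster's reasoning toward a barrier?

A: The forecaster argued that separated charges on atoms bonded to the same carbon would be very costly. It reasoned that neutralising them should release a lot of energy, even after paying for the tautomer on the product side. A strongly exergonic step with its contacts formed beforehand should have an early, low barrier.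

B: Which proton did it favour?

A: The forecaster judged the alkoxide to be by far the strongest base present, so H2 should be the proton furthest across at the saddle point. The forecaster reasoned that O7 would become a good acceptor only after the ring nitrogen lost its proton. The ammonium should be a fairly good acid in this charge-separated setting. Both protons should move in one concerted, asynchronous act, with H2 near the midpoint and H1 only moderately displaced.

B: Anything on top of that?

A: The forecaster assumed that zero-point and thermal corrections would shave the barrier further.

B: Now the calculation. What stands behind it?

A: Both geometries and energies were produced by OrbMol v2, which is a neural network potential. Gas-phase free energy (298 K, 1 atm, low modes treated after Grimme) is meant, measured from the starting minimum, unless noted; at the start of the path the molecules form one complex.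

B: What does the step as a whole come to?

A: The calculation returns a -0.9 kcal/mol reaction energy, between the path's two minima, with the products together as one complex. At this level, and between those minima, the step is less exergonic than the forecaster expected.

B: How high does the barrier lie?

A: The step has a barrier of 2.9 kcal/mol. The blind forecast of 3.0 kcal/mol for the barrier was 0.1 kcal/mol too high. The path was followed from a single initial conformer.

B: Where do the forming bonds stand at the transition state?

A: O6-H2 in the transition structure, 1.20 Å, is shorter than H1-O7, 1.29 Å. In the product the computed structure has O6-H2 measuring 1.00 Å at the product end of the path and H1-O7 at 1.00 Å at the path's product end.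

B: And in bond orders?

A: The Wiberg bond orders are those of GFN2-xTB. The transition state carries an O6-H2 bond order of 0.45 at the saddle point and an H1-O7 bond order of 0.36. The two bonds that break carry an N1-H1 bond order of 0.52 and an N2-H2 bond order of 0.43. Beside them stands an O7-C4 bond order of 1.34.

B: What of N1-H1?

A: The substrate side has N1-H1 of length 1.05 Å at the start of the path, and the saddle point has an N1-H1 length of 1.21 Å in the transition state. The guess of 1.17 Å for N1-H1 lay 0.04 Å too short.

B: And N2-H2?

A: On the pyridone side the calculation places N2-H2 at 1.04 Å at the start of the path, and the saddle point has N2-H2 of length 1.29 Å in the transition state. The guess of 1.32 Å for N2-H2 lay 0.03 Å too long. The potential approximates ωB97M-V/def2-TZVPD. The energy of the saddle point was lowered by three tenths of a kcal/mol, a correction fitted to DFT on similar steps.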